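Here is the step: `[Ni:1](<-[P:4](c1ccccc1)(c1ccccc1)c1ccccc1)([Br:3])[CH2:5][CH2:6]c1ccc(nc1)-n1nc(C(=O)NC(C)(C)CO)cc1C(C)(C)C>>[NiH:1]<-1(<-[P:4](c2ccccc2)(c2ccccc2)c2ccccc2)(<-[CH2:5]=[CH:6]1c1ccc(nc1)-n1c(cc(n1)C(=O)NC(C)(C)CO)C(C)(C)C)[Br:3]`

Start at the far end, at the hydroxyl group. Its carbon sits on a carbon with two methyl groups, and that carbon holds the amide nitrogen. The amide carbonyl hangs on a five-membered pyrazole ring that also carries a tert-butyl group, and a pyrazole nitrogen joins a six-membered pyridine ring. The pyridine hangs on C6, which holds H6 and is bonded to C5, and C5 brings us to Ni1. The ligands of Ni1 at the start include triphenylphosphine and bromide. As drawn, the step is a beta-hydride elimination at nickel. In the drawing Ni1-H6 forms while C6-H6 breaks; C6 joins Ni1 as part of the bound alkene. At the start H6 and C6 are held by Ni1 in an agostic contact that is not drawn. A neural network potential named OrbMol v2 yielded both energies and geometries. All three points were computed with paired spins, as a singlet.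

The forecaster had the structures, the type of step, the method and a remark on the start, and no number. The forecaster read the start as a neutral, square-planar alkyl with H6 already leaning into the metal, and reasoned that the costly opening of a coordination site had been paid, leaving only a small transfer within the contact. Bromide, if it lay opposite that contact, was taken to leave the site electron-hungry and to help the developing hydride. The phosphine opposite C5 was thought to loosen that carbon a little and let it slip toward a side-on hold, while its bulk favoured a compact arrangement. The forecaster credited the pyridine ring on C6 with a double job, easing the partial positive charge at C6 as the hydrogen left with its electrons and conjugating with the emerging alkene, although it judged that the ring's electron-poor character took back some of the charge help. The remote tert-butyl and amide groups were assumed to matter little. Nickel, the forecaster reasoned, formed fairly weak bonds but moved hydrogen easily through a compact cyclic geometry, which pointed to a small barrier. It also placed H6 well along toward a finished hydride at the saddle point, with the bond to C6 heavily stretched.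

Geometry first. At the outset C6-H6 is 1.21 Å, and Ni1-C6 is 2.10 Å at the outset. Ni1-C5 moves from 1.88 Å at the outset to 2.00 Å at the top, and C5-C6 is 1.48 Å at the outset, 1.40 Å at the top and 1.36 Å at the finish. Ni1-P4 reads 2.19 Å at the top, against 2.26 Å at the outset and 2.14 Å at the finish, and Ni1-Br3 passes from 2.29 Å through 2.34 Å at the top to 2.36 Å. Ni1-H6 is 1.63 Å at the outset, 1.43 Å at the top and 1.43 Å at the finish; for Ni1-H6 at the saddle point the forecast came to 1.50 Å, 0.07 Å too long. The saddle-point length of C6-H6 is left out, as the method fixes it less well. At the start C5 stands across Ni1 from P4, at the end the former H6 from Br3; rearranged forms were left out.

Energies next. OrbMol v2 was fitted to ωB97M-V/def2-TZVPD, and a small network trained at that level on like steps corrected the electronic energies. The electronic energies hold no zero-point energy, while a hydrogen moves in this step. The measure is gas-phase electronic energy, from the first minimum, save where noted. The step takes a climb of 2.9 kcal/mol in electronic energy to the saddle point. The path was traced from a single starting conformer. The guess for the barrier in electronic energy, 5.5 kcal/mol, proved 2.6 kcal/mol too high. Alongside that stands 3.2 kcal/mol as the free energy of activation at 298 K and one atmosphere (low modes treated after Grimme). The correction enters the electronic energy only, and the thermal terms are the potential's own. End minus start is 0.0 kcal/mol in electronic energy, too little to call one the lower, and in free energy at 298 K the end lies at 0.7 kcal/mol against the start. One barrier of the step, forward or back, is near the method's error. Just this step of the cycle was calculated.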